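Which bonds can form when this ylide meets this alkene, and how do the rival paths compare? Let us take it slowly and begin with the structures as drawn. One molecule is the azomethine ylide `C=C/[CH:7]=[N+:1](/C)[CH2-:9]`. In it N1 stands in the middle and carries a methyl group, C7 carries a vinyl group, and C9 is a bare methylene end. The other molecule is the alkene `C/[CH:8]=[CH:3]\C(F)(F)F`. Here C8 bears a methyl group, C3 bears the trifluoromethyl group, and the two groups stand cis across the double bond. Each end of the ylide must find one carbon of the alkene, and a ring of five atoms closes through N1.

That gives a fork with two pairs of new bonds. On path 1 and path 2, C7-C8 forms and C9-C3 forms, as in path 1: `C=C/[CH:7]=[N+:1](/C)[CH2-:9].C/[CH:8]=[CH:3]\C(F)(F)F>>C=C[C@H:7]1[N:1](C)[CH2:9][C@H:3](C(F)(F)F)[C@@H:8]1C`. On path 3 and path 4, C7-C3 forms and C9-C8 forms, as in path 3: `C=C/[CH:7]=[N+:1](/C)[CH2-:9].C/[CH:8]=[CH:3]\C(F)(F)F>>C=C[C@H:7]1[N:1](C)[CH2:9][C@H:8](C)[C@@H:3]1C(F)(F)F`. On every path C7-N1 drops to a single bond, and C3-C8 drops to a single bond. Within each pair the approach has a name, with methyl as the reference group: path 1 and path 3 are endo, path 2 and path 4 are exo.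

The forecaster reasoned that the trifluoromethyl group would polarise the double bond and make C8 the carbon most eager to accept electrons. The forecaster thought that the vinyl group would give C7 the largest donor character. The forecaster argued that pairing these two ends would favour C7-C8 and C9-C3. The forecaster judged that joining the bare C9 to C3 would keep the trifluoromethyl group away from the vinyl-bearing C7. The forecaster expected that path 3 and path 4 would lie clearly above path 1 and path 2, and that the exo approach would lie below the endo approach within each pair.

Unless something else is named, an energy here is an electronic energy at ωB97M-V/def2-TZVP on geometries from B3LYP-D3(BJ)/def2-SVP in the gas phase and a barrier is counted from the separated molecules. The blind forecast that the barriers would rise in the order path 2, path 1, path 4 and path 3 does not hold: in rising order of the barrier in electronic energy above the separated molecules at ωB97M-V/def2-TZVP//B3LYP-D3(BJ)/def2-SVP in the gas phase: path 2, -2.6 kcal/mol, and path 1, -2.3 kcal/mol, and path 3, -2.1 kcal/mol, about the same; path 4, -0.4 kcal/mol.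

Path 1 and path 2 form the same two bonds and differ as endo and exo. In the calculation, the barrier in electronic energy above the separated molecules at ωB97M-V/def2-TZVP//B3LYP-D3(BJ)/def2-SVP in the gas phase of path 1 and that of path 2 lie 0.3 kcal/mol apart, which counts as about the same. Path 2 and path 1 lie too close to name a winner. Between the two exo paths, the barrier in electronic energy above the separated molecules at ωB97M-V/def2-TZVP//B3LYP-D3(BJ)/def2-SVP in the gas phase of path 4 lies 2.2 kcal/mol above that of path 2.

Now to the transition states, where on all four paths the reacting atoms form a ring of five atoms. By bond order is meant the Wiberg bond order in the IAO basis, at B3LYP-D3(BJ)/def2-SVP. The transition state is early in all four paths. Start with path 1, whose forming bonds are C7-C8 and C9-C3: C7-C8 stands at 24% of its change in bond order at the transition state of path 1, and C9-C3 stands at 25% of its change in bond order. C9-C3 and C7-C8 are about equally far along at the transition state of path 1. Path 2 forms those bonds as well: C7-C8 stands at 21% of its change in bond order at the transition state of path 2, and C9-C3 stands at 26% of its change in bond order. Put in one clause, at the transition state of path 2, C9-C3 and C7-C8 are about equally far along. Path 3 forms C7-C3 and C9-C8: C7-C3 stands at 18% of its change in bond order at the transition state of path 3, and C9-C8 stands at 28% of its change in bond order. Path 4 forms that pair too: C7-C3 stands at 15% of its change in bond order at the transition state of path 4, and C9-C8 stands at 27% of its change in bond order. On the balance between the two forming bonds, in rising order of the synchronicity at the transition state: path 4, 0.73, and path 3, 0.77, about the same; path 2, 0.90; path 1, 0.98.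

Now to the products. In rising order of the reaction energy in electronic energy between the separate, relaxed molecules of the two sides at ωB97M-V/def2-TZVP//B3LYP-D3(BJ)/def2-SVP in the gas phase: path 1, -71.7 kcal/mol, and path 3, -70.7 kcal/mol, about the same; path 2, -69.6 kcal/mol; path 4, -66.9 kcal/mol.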